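In `CC(=O)OC[S@:6](=O)[O:8][CH2:1][C:4](Cl)=[CH2:3]>>CC(=O)OC[S:6](=O)([CH2:3][C:4](Cl)=[CH2:1])=[O:8]`, C3-S6 has to form and C1-O8 has to break. As drawn, from left to right, this step is a [2,3] rearrangement of an allyl sulfinate to an allyl sulfone. C3 starts as the terminal methylene of the alkene and C1 as the methylene on O8; in the product C3 sits on sulfur and C1 is the terminal methylene. In the same step, C3-C4 drops to a single bond, C4-C1 rises to a double bond and O8-S6 rises to a double bond.

Next, the neighbours. C4, the carbon between the two methylenes, carries a chlorine, and that chlorine stays put. S6 carries an acetoxymethyl group, which also stays put, and one doubly bonded oxygen besides O8. S6 is a stereocentre in the reactant and is none in the product, where it has two doubly bonded oxygens. At the transition state the reacting atoms form a ring of five atoms: S6, O8, C1, C4 and C3.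

That leaves plain questions for anyone planning to use this step. Does C1-O8 go ahead of C3-S6, or do the two keep pace? Does charge gather on O8 as it leaves carbon? How high is the climb, and where does the step end?

The bond orders are of Wiberg's kind, in the IAO basis and the charges are IAO charges, at B3LYP-D3(BJ)/def2-SVP. The optimised saddle point has 2.54 Å for C3-S6 and 2.05 Å for C1-O8 at the transition state. For comparison, the path starts with C1-O8 measuring 1.43 Å at the reactant end of the path and ends with C3-S6 measuring 1.84 Å at the product end of the path. In bond order the saddle point has C1-O8 with a bond order of 0.37 at the transition state and C3-S6 with a bond order of 0.22. C1-O8 has made 61% of its change in bond order, while C3-S6 has made 29% of its change in bond order. As for the sequence, along the path C3-S6 lags behind C1-O8. On average the two forming and breaking bonds stand at 45% of their change in bond order at the transition state, and the transition state is central. The path has a single stage.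

Now the oxygen that leaves carbon. The calculation has O8 with a charge of -0.57 e at the reactant end of the path and O8 with a charge of -0.75 e at the transition state. The sulfur bonded to it has S6 with a charge of 1.23 e at the reactant end of the path and S6 with a charge of 1.42 e at the transition state.

Then the question of cost. Unless the sentence names something else, read every energy as electronic energy at ωB97M-V/def2-TZVP on geometries from B3LYP-D3(BJ)/def2-SVP in the gas phase and every barrier as measured from the reactant at its lowest located minimum. The step has to clear a 36.9 kcal/mol barrier in electronic energy above the reactant at its lowest located minimum at ωB97M-V/def2-TZVP//B3LYP-D3(BJ)/def2-SVP in the gas phase. What does a surrounding medium do to that figure? At B3LYP-D3(BJ)/def2-SVP, in electronic energy, the SMD (solvation model based on density) continuum model of acetonitrile in place of the gas phase lowers the barrier, counted from the reactant at its lowest located minimum, by 3.7 kcal/mol. And where does the step end? The calculation gives a reaction energy that comes to -10.3 kcal/mol in electronic energy between the reactant and the product, each at its lowest located minimum at ωB97M-V/def2-TZVP//B3LYP-D3(BJ)/def2-SVP in the gas phase.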